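`CC(C)/[CH:6]=[CH:4]\[CH2:1][O:2][C:5]#[N:7]>>CC(C)[C@@H:6]([CH:4]=[CH2:1])[N:7]=[C:5]=[O:2]`

`CC(C)O/[CH:6]=[CH:4]\[CH2:1][O:2][C:5]#[N:7]>>CC(C)O[C@@H:6]([CH:4]=[CH2:1])[N:7]=[C:5]=[O:2]`

As drawn, from left to right, either reaction is a [3,3]-sigmatropic rearrangement of an allylic cyanate or thiocyanate to an isocyanate or isothiocyanate.

The single change between the two structures is the group on C6, an atom that gains a bond in the reaction: an isopropyl group in the isopropyl member, an isopropoxy group in the isopropoxy member, where an oxygen atom links C6 to the branched carbon. Everything else in the two drawings is shared. Each reactant is an allylic cyanate. C1 is a methylene carbon carrying O2, O2 carries the cyano carbon C5, and C5 is triple-bonded to N7. On its other side, C1 is singly bonded to C4, and C4 is doubly bonded to C6. In both reactions, N7-C6 forms and O2-C1 breaks; C1, O2, C5, N7, C6 and C4 make up the ring of six atoms at the transition state. C4-C6 drops to a single bond, C1-C4 rises to a double bond, C5-O2 rises to a double bond, and N7-C5 drops to a double bond. Each product is an allylic isocyanate: N7, C5 and O2 form the isocyanate group, C4 and C1 form a terminal vinyl group, and C6 is a stereocentre carrying the changed group.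

One set of geometries, from the gas phase, serves both media; either member's barrier starts from the reactant at its lowest located minimum; all barriers here are electronic energies from one level, B3LYP-D3(BJ)/def2-SVP; a gap is called only where it is larger than 1.0 kcal/mol. In the gas phase the calculation gives 15.1 kcal/mol for the isopropyl member and 9.3 kcal/mol for the isopropoxy member, a gap of 5.8 kcal/mol with the isopropoxy member as the lower. The isopropyl member's barrier stands at 14.2 kcal/mol and the isopropoxy member's at 7.5 kcal/mol in a conductor-like polarizable continuum model of toluene; the isopropoxy member's is the lower by 6.7 kcal/mol. Set against the gas phase, the conductor-like model of toluene moves the isopropyl member's barrier by -0.9 kcal/mol and the isopropoxy member's by -1.8 kcal/mol; the gap between the two, counted as the isopropoxy member's barrier less the isopropyl member's, changes from -5.8 kcal/mol to -6.7 kcal/mol, by 0.9 kcal/mol. For the 212 pairs counted in this class, which 155 reactions make up, the sizes of the moves have these medians: 0.6 kcal/mol for a barrier, 0.4 kcal/mol for a gap; for eight of ten gaps the move is 1.0 kcal/mol or less; the order that is called in the gas phase, in 144 pairs, stands in the conductor-like model of toluene in 140, is turned round in none and is too close to call in 4; this pair is one of those counted. When a further pair of the class is taken up, the gap in the conductor-like model of toluene is estimated as the gap in the gas phase, plus or minus 1.0 kcal/mol in eight cases of ten; a single barrier moves further, though by less than twice as much: 0.6 kcal/mol in the median against 0.4 kcal/mol; none of these numbers says how accurate the continuum model is. The gap of this pair moves by 0.9 kcal/mol, which lies within the 1.0 kcal/mol that covers eight cases of ten; the order of the two holds, with the isopropoxy member the lower in the gas phase as in the conductor-like model of toluene.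

How often such an estimate holds was counted on some computed cases of the class; for further cases it may hold less often.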